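`O=c1o[cH:5][cH:7][cH:3][cH:9]1.CN(C)C(=O)[C:4](C)=[CH2:8]>>CN(C)C(=O)[C@:4]1(C)[C@H:5]2OC(=O)[C@H:9]([CH:3]=[CH:7]2)[CH2:8]1`

`O=c1o[cH:5][cH:7][cH:3][cH:9]1.C[C:4](c1ccc(F)cc1)=[CH2:8]>>C[C@@:4]1(c2ccc(F)cc2)[C@H:5]2OC(=O)[C@H:9]([CH:3]=[CH:7]2)[CH2:8]1`

As drawn, from left to right, either reaction is a Diels-Alder reaction of a 2-pyrone with an alkene.

The single change between the two structures lies on the alkene: the dimethylcarbamoyl member carries a dimethylcarbamoyl group on C4, and the 4-fluorophenyl member carries a 4-fluorophenyl group on that atom. The pyrone is the same molecule in both reactions, an unsaturated lactone with a six-membered ring. Within it, C5 stands next to the ring oxygen and C9 next to the lactone carbonyl carbon, and the chain C5, C7, C3, C9 is drawn with double bonds at its two ends. In both alkenes, C8 is the methylene end and C4 is the substituted end, which also bears a methyl group. In the dimethylcarbamoyl group, a carbonyl carbon stands directly on C4 and carries a dimethylamino nitrogen. In the 4-fluorophenyl group, a benzene ring stands directly on C4, with fluorine on the ring carbon opposite that point of attachment. In both reactions C9-C8 forms and C5-C4 forms, and no bond breaks. C8-C4 drops to a single bond, C9-C3 drops to a single bond, C7-C5 drops to a single bond, and C3-C7 rises to a double bond. C4 gains a bond, so the changed group sits on a reacting atom. Each product is a bridged bicyclic lactone with a six-membered carbocycle that holds one double bond. The lactone unit spans C5 and C9, and C4 ends up bonded to four carbons.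

Two barriers that lie 1.0 kcal/mol or less apart count as too close to call; the geometries come from the gas phase for both media; the two barriers have the same kind of zero: the separated molecules; the numbers compared are electronic energies at B3LYP-D3(BJ)/def2-SVP. For the dimethylcarbamoyl member the barrier in the gas phase is 17.3 kcal/mol, for the 4-fluorophenyl member it is 16.4 kcal/mol; the gap, 0.9 kcal/mol, is too close to call. In a conductor-like polarizable continuum model of toluene the calculation gives 18.3 kcal/mol for the dimethylcarbamoyl member and 16.8 kcal/mol for the 4-fluorophenyl member; the 4-fluorophenyl member's is the lower by 1.5 kcal/mol. Between the gas phase and the conductor-like model of toluene the two barriers move by +1.0 kcal/mol (the dimethylcarbamoyl member) and +0.4 kcal/mol (the 4-fluorophenyl member); the gap between the two, counted as the 4-fluorophenyl member's barrier less the dimethylcarbamoyl member's, changes from -0.9 kcal/mol to -1.5 kcal/mol, by 0.6 kcal/mol. Across 178 counted pairs of 125 reactions in this class, a barrier's move has a median size of 0.3 kcal/mol, a gap's move one of 0.3 kcal/mol, and eight of ten gaps move by no more than 0.6 kcal/mol; among the 128 pairs with a called gap in the gas phase the order is the same in the conductor-like model of toluene for 120, the other way round for none and too close to call for 8; the count takes in this pair too. Should a further pair of this class come up, the gap in the conductor-like model of toluene is estimated as the gap in the gas phase, plus or minus 0.6 kcal/mol in eight cases of ten; a barrier's own median move, 0.3 kcal/mol, does not exceed a gap's 0.3 kcal/mol; none of these numbers says how accurate the continuum model is. For this pair the gap's move is 0.6 kcal/mol: within the 0.6 kcal/mol that covers eight cases of ten; and an order that cannot be called in the gas phase is called in the conductor-like model of toluene: the lower barrier is the 4-fluorophenyl member's.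

How often such an estimate holds was counted on some computed cases of the class; for further cases it may hold less often.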